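Read as drawn, the three-nitrogen chain `COC(=O)[N-:1]/[N+:6](C)=[N:9]/C` has the ester group on the formally negative N1, a methyl group on the formally positive central N6, and a methyl group on N9, which is joined to N6 by a double bond. The alkyne `Br[C:4]#[CH:5]` has bromine on C4 and hydrogen on C5. Each end of the chain can reach either end of the alkyne, so there is a fork.

Path 1 is `COC(=O)[N-:1]/[N+:6](C)=[N:9]/C.Br[C:4]#[CH:5]>>COC(=O)[N:1]1[N:6](C)[N:9](C)[CH:5]=[C:4]1Br`. Two bonds form here, N9-C5 and N1-C4, and the carbon bearing bromine ends up bonded to N1, the nitrogen with the ester group. Path 2 is `COC(=O)[N-:1]/[N+:6](C)=[N:9]/C.Br[C:4]#[CH:5]>>COC(=O)[N:1]1[N:6](C)[N:9](C)[C:4](Br)=[CH:5]1`. Its two new bonds are N9-C4 and N1-C5, and the carbon bearing bromine ends up bonded to N9, the nitrogen with a methyl group. The same five atoms enter the ring on both paths, and only the pairing differs. In both products N9-N6 drops to a single bond and C4-C5 drops from a triple to a double bond.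

The forecaster reasoned that N1 would be the poorer nucleophilic end of the chain. It reasoned that the negative charge at N1 would drain into the carbonyl of the ester group and that N9 would stay the richer end. The forecaster argued that bromine would make C4 the more electrophilic carbon and would leave electron density at C5. Pairing N9 with C4 and N1 with C5 would then be the better electronic match. The ester group should also meet the unsubstituted C5 in preference to the carbon bearing bromine. The forecaster expected that path 2 would have the lower barrier.

The level is ωB97M-V/def2-TZVP//B3LYP-D3(BJ)/def2-SVP in the gas phase and the energies are given in electronic energy, unless something else is named; a barrier is counted from the separated molecules. The blind forecast that path 2 would have the lower barrier does not hold: the barrier in electronic energy above the separated molecules at ωB97M-V/def2-TZVP//B3LYP-D3(BJ)/def2-SVP in the gas phase on path 1, 11.7 kcal/mol, and that on path 2, 10.7 kcal/mol, are about the same.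

The build of the two transition states comes next. Each has the reacting atoms in a ring of five atoms. Bond orders are Wiberg bond orders in the IAO basis and charges are IAO charges, at B3LYP-D3(BJ)/def2-SVP. On path 1, N9-C5 has covered 30% of the way to its product bond order at the transition state of path 1, and N1-C4 has covered 24% of the way to its product bond order. On path 2, N9-C4 has covered 26% of the way to its product bond order at the transition state of path 2, and N1-C5 has covered 29% of the way to its product bond order. N1-C5 and N9-C4 are about equally far along at the transition state of path 2. The transition state is early in both paths.

For the two nitrogen ends of the chain, the two paths are about the same in the charge on N9 and the charge on N1, all at the transition state. On the two alkyne carbons, path 1 shows C5 with a charge of -0.21 e at the transition state of path 1 and C4 with a charge of -0.18 e. Path 2 shows C4 with a charge of -0.20 e at the transition state of path 2 and C5 with a charge of -0.18 e.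

Returning to the barriers themselves, the barrier in electronic energy above the separated molecules at ωB97M-V/def2-TZVP//B3LYP-D3(BJ)/def2-SVP in the gas phase of path 2 and that of path 1 lie 1.0 kcal/mol apart, which counts as about the same. Path 2 and path 1 lie too close to name a winner.

The products carry bromine at different ring positions, on the carbon bonded to N1 for path 1 and on the carbon bonded to N9 for path 2. For the overall step, the reaction energy in electronic energy between the separate, relaxed molecules of the two sides at ωB97M-V/def2-TZVP//B3LYP-D3(BJ)/def2-SVP in the gas phase on path 2, -66.9 kcal/mol, is lower than that on path 1, -63.8 kcal/mol. Among the geometry calculations themselves, the barrier in electronic energy above the separated molecules at B3LYP-D3(BJ)/def2-SVP in the gas phase on path 1, 6.4 kcal/mol, and that on path 2, 5.6 kcal/mol, are about the same.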